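Question: in the step `Br[C:8]#[N+:4][O-:9].C[C:1](C)=[N:2]C(F)(F)F>>C[C:1]1(C)[O:9][N:4]=[C:8](Br)[N:2]1C(F)(F)F`, what sits at the reacting atoms of each molecule, and which bonds are new or gone on the product side?

In `Br[C:8]#[N+:4][O-:9]` a bromine atom sits on C8, the carbon end of the nitrile oxide, and the formal charges stand next to it: positive on N4 and negative on O9. In `C[C:1](C)=[N:2]C(F)(F)F` two methyl groups sit on C1, the carbon end of the imine, and a trifluoromethyl group sits on N2, its nitrogen end. As drawn, from left to right, this step is a 1,3-dipolar cycloaddition of a nitrile oxide to an imine.

The product, `C[C:1]1(C)[O:9][N:4]=[C:8](Br)[N:2]1C(F)(F)F`, is a single molecule with no formal charges. Two bonds form: C8-N2 joins the carbon of the nitrile oxide to the nitrogen of the imine, and O9-C1 joins the oxygen of the nitrile oxide to the carbon of the imine. The nitrile oxide brings three atoms to the new ring, C8, N4 and O9, and the imine brings two, C1 and N2, which makes a ring of five atoms. N2-C1 drops to a single bond. C8-N4 is drawn as a triple bond on the reactant side and as a double bond on the product side. No pair of atoms bonded on the reactant side stands unbonded on the product side: what is gone is one bond out of each of these two multiple bonds. In the product, C1 is the ring atom bonded to both O9 and N2.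

The geometries, the harmonic frequencies and the energies all come from one level, B3LYP-D3(BJ)/def2-SVP in the gas phase; for both reaction energies the reactant side's energy is taken off the product side's: a difference between the separate, relaxed molecules of the two sides; in this class two molecules become one; free energies are for ideal gases at 298.15 K, each species at 1 atm. In electronic energy the reaction energy is -42.9 kcal/mol, in free energy -25.4 kcal/mol: this step's correction comes to +17.5 kcal/mol. The entropy term alone comes to +15.7 kcal/mol: the product is one molecule where two moved and turned freely, and that motion is now vibration; beside the entropy term stands +1.8 kcal/mol of zero-point energy and thermal enthalpy. Across all classes, over 22,021 computed steps in which two molecules become one (none larger than 28 non-hydrogen atoms), the correction has a median of +18.1 kcal/mol, and four in five lie between +16.1 kcal/mol and +19.7 kcal/mol; for a step whose class is not counted, that gives: electronic reaction energy plus 18.1 kcal/mol, margin 2.0 kcal/mol. The margin is too narrow for some kinds of joining, though, whose correction is only about 15 kcal/mol. In this class by itself 74 steps are counted: a median correction of +17.5 kcal/mol, with four in five from +16.3 kcal/mol to +18.8 kcal/mol; this step lies inside that range. The class's rule gives a further step's reaction energy in free energy as its electronic reaction energy plus 17.5 kcal/mol, give or take 1.3 kcal/mol, that range's farthest reach from its median; it is the correction's spread that the margin measures: how accurate the reaction energy is at this level is another matter. For this step the coarser estimate is -24.8 kcal/mol, the computed value -25.4 kcal/mol: 0.6 kcal/mol away, inside the coarser rule's margin of 2.0 kcal/mol. The class's rule on this step: -42.9 kcal/mol plus 17.5 kcal/mol gives -25.4 kcal/mol, which is the computed value to the tenth; of the two the class's rule lands nearer.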